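`C[N+:9]([B-:5](F)(F)[CH2:7][CH:1]=[CH2:6])=[C:4](C)C>>C[N:9]([B:5](F)F)[C:4](C)(C)[CH2:6][CH:1]=[CH2:7]`

`C[C:4](C)=[N+:9](C1CC1)[B-:5](F)(F)[CH2:7][CH:1]=[CH2:6]>>C[C:4](C)([CH2:6][CH:1]=[CH2:7])[N:9](C1CC1)[B:5](F)F`

Each of the two reactions drawn here, read from left to right, is a transfer of the allyl group from boron to the imine carbon within the adduct of an allylborane with an imine, over a ring of six, giving an aminoborane.

The single change between the two structures is the group on N9: a methyl group in the methyl member, a cyclopropyl ring in the cyclopropyl member. Everything else in the drawings is shared. Each reactant has a cationic nitrogen, N9, joined by a double bond to C4, which bears two methyl groups. N9 is also bonded to B5, a formally anionic boron that carries two fluorines and the allyl chain; B5 is attached at C7, and C1 links C7 to the terminal alkene carbon C6. In both members, C6-C4 forms and C7-B5 breaks. Along the chain, C6-C1 drops to a single bond and C1-C7 rises to a double bond, while N9-C4 also drops to a single bond. The changed group stands directly on N9, an atom that gives up its double bond to C4, and none of the group's own bonds changes as drawn. Each product is neutral: C4 bears two methyl groups, N9 and C6, and the chain ends in the alkene C1-C7. N9 carries the changed group and B5, a boron with two fluorines and three neighbours.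

The zero of both barriers is the reactant at its lowest located minimum; both levels use one set of geometries, optimised at B3LYP-D3(BJ)/def2-SVP; two barriers that lie 1.0 kcal/mol or less apart count as too close to call; the barriers are given in electronic energy, in the gas phase. Each member's transition state is a boat; the chair paths are not compared here.

The methyl member comes to a barrier of 21.5 kcal/mol at M06-2X/def2-TZVP, the cyclopropyl member to one of 20.1 kcal/mol; between the two lies a gap of 1.4 kcal/mol, the cyclopropyl member being the lower.

The barriers at ωB97M-V/def2-TZVP are 22.8 kcal/mol for the methyl member and 21.3 kcal/mol for the cyclopropyl member, a gap of 1.5 kcal/mol with the cyclopropyl member as the lower.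

The methyl member's barrier moves by +1.3 kcal/mol from M06-2X/def2-TZVP to ωB97M-V/def2-TZVP, the cyclopropyl member's by +1.2 kcal/mol; taken as the cyclopropyl member's barrier less the methyl member's, the gap is -1.4 kcal/mol at M06-2X/def2-TZVP and -1.5 kcal/mol at ωB97M-V/def2-TZVP, a move of 0.1 kcal/mol.

With 101 pairs of 97 reactions of this class counted, by size, the median move is 0.9 kcal/mol for a barrier and 0.2 kcal/mol for a gap, and eight gaps of ten move by 0.4 kcal/mol or less; the order that is called at M06-2X/def2-TZVP, in 78 pairs, stands at ωB97M-V/def2-TZVP in 76, is turned round in none and is too close to call in 2; the count takes in this pair too.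

For a further pair of this class, the gap at ωB97M-V/def2-TZVP is estimated as the gap at M06-2X/def2-TZVP, plus or minus 0.4 kcal/mol in eight cases of ten; the barriers themselves move at least twice as far: 0.9 kcal/mol in the median against 0.2 kcal/mol; these numbers are on the change of level alone, not on how true either level is.

This pair's own move of the gap, 0.1 kcal/mol, lies within the 0.4 kcal/mol that covers eight cases of ten; and the order stands: the lower barrier is the cyclopropyl member's at M06-2X/def2-TZVP and at ωB97M-V/def2-TZVP.

How often such an estimate holds was counted on some computed cases of the class; for further cases it may hold less often.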